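Question: for the step below, how far along its path does the saddle point lie, and does this step go with the other steps of its class in that respect?

The groups at the reacting atoms can be read off the drawing, `[CH:6]#[N+:5][CH2-:7].CN(C)[CH:1]=[CH2:4]>>CN(C)[C@@H:1]1[CH:6]=[N:5][CH2:7][CH2:4]1`. The molecule `[CH:6]#[N+:5][CH2-:7]` carries nothing but hydrogens on its two carbons: C6 bears one hydrogen, C7 bears two, and both carbons are attached to the central nitrogen N5. As drawn, N5 has a formal positive charge and C7 a formal negative charge, and a triple bond joins C6 to N5. The partner `CN(C)[CH:1]=[CH2:4]` has one substituted end: C1 bears a dimethylamino group and one hydrogen, while C4 is a methylene end with two hydrogens and no other group. The two methyl groups stand on the amino nitrogen, and that nitrogen is bonded directly to C1, so the dimethylamino group is the one substituent at any reacting atom. The step drawn here, read from left to right, is a 1,3-dipolar cycloaddition of a nitrile ylide to an alkene.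

The account of the step runs as follows. Two bonds form, each between a carbon of one molecule and a carbon of the other. C6-C1 forms, joining the hydrogen-bearing end of the triple bond to the carbon that carries the dimethylamino group. C7-C4 forms, joining the negatively charged methylene carbon to the methylene end of the alkene. C1-C4 drops to a single bond. No atom leaves, and every atom of both molecules ends up in `CN(C)[C@@H:1]1[CH:6]=[N:5][CH2:7][CH2:4]1`. The product is a five-membered ring with one nitrogen in it and carries no formal charges as drawn. Going round that ring from C1, the atoms are C6, N5, C7 and C4. C6 keeps its hydrogen and now has a double bond to N5, and C7 stays attached to N5. The dimethylamino group stays on C1, which is a stereocentre in the product as drawn, with the neighbours C6 and C4 in the ring.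

Counted from the complex of the two partners, the energies are electronic, at B3LYP-D3(BJ)/def2-SVP in the gas phase; how far a bond has come is measured by the share made of its change in Wiberg bond order from end to end of the path. 11.8 kcal/mol up to the saddle point, -55.9 kcal/mol from end to end of the path. The saddle point in numbers: C6-C1 2.69 Å (bond order 0.19) and C7-C4 2.24 Å (bond order 0.34). 27%: so far, on the mean, the two forming bonds have come at the saddle point; over 166 steps of the class, computed alike, the median is 23%, and the middle eight tenths run from 17% to 27%: this step lies at the upper edge of that span, within a point of its end. Cut in two at their median reaction energy, -61.9 kcal/mol, these steps part so: the more downhill half has its saddle points at a median of 22%, the other half at 24%: in this class the bonds have come less far at the saddle points of the more downhill steps; this step is of the less downhill half. Three classes, computed alike and ordered by their median reaction energies, each with that median and, behind it, the median of how far the bonds have come at its saddle points: this step's own class, 166 steps: -61.9 kcal/mol, 23%; 43 steps of the kind a retro-Diels-Alder loss of an alkene from a bicyclooctadiene to an arene: -10.3 kcal/mol, 50%; 158 steps of the kind a loss of carbon monoxide from a furan-2,3-dione to an alpha-oxoketene: +18.8 kcal/mol, 69%. A next step of this step's class has 6 points to allow for around the class's median: eight of ten or more of its steps keep within that; less far the more downhill that next step is. For steps of this kind the more reliable ωB97M-V/def2-TZVP puts the reaction energy about 8 kcal/mol lower than B3LYP-D3(BJ)/def2-SVP does, which would make it about -64 kcal/mol for this step. At ωB97M-V/def2-TZVP the median reaction energy for this step's class would be about -70 kcal/mol in place of -61.9 kcal/mol.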